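Reading `CC(C)(C)/[CH:2]=[CH:9]/[C+](F)[CH:3]=[CH2:5]>>CC(C)(C)[C@H:2]1[CH2:5][CH+:3]C(F)=[CH:9]1` from the left, a tert-butyl group sits on C2, and C2 also carries one hydrogen. C2 is joined by a double bond to C9, which carries one hydrogen, and that double bond is drawn with the tert-butyl group and the next carbon of the chain on opposite sides. That next carbon bears the fluorine and the formal positive charge; it carries no hydrogen and is bonded to C9 and to C3. C3 carries one hydrogen and is joined by a double bond to C5, a methylene end with nothing on it but its two hydrogens. As drawn, from left to right, this step is a 4 pi electrocyclic ring closure of a pentadienyl cation.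

The two ends of the five-carbon chain are C2 and C5, so these are the atoms that have to meet. C5-C2 forms, and it is the one new bond of the step; no bond breaks. C5-C3 drops to a single bond, and C9-C2 drops to a single bond. C9 and C3 are the two neighbours of the fluorine-bearing carbon, and each of them keeps its one hydrogen. The product holds a new five-membered ring of carbon atoms, with the tert-butyl group outside it. In that ring C2 is drawn as a stereocentre bearing the tert-butyl group and one hydrogen, C5 is a methylene group, the formal positive charge stands on C3, and the fluorine-bearing carbon has a double bond to C9.

Counted from the reactant at its lowest located minimum: electronic energies, gas phase, geometries from B3LYP-D3(BJ)/def2-SVP throughout. From B3LYP-D3(BJ)/def2-SVP to ωB97M-V/def2-TZVP this step's barrier goes from 21.0 kcal/mol to 17.5 kcal/mol: by -3.5 kcal/mol. Over 188 steps of the class, computed alike, that change has a median of -2.1 kcal/mol; its middle eight tenths run from -4.1 kcal/mol to -0.4 kcal/mol: this step lies inside that span. Add the class's median to a barrier at B3LYP-D3(BJ)/def2-SVP: in eight of ten or more of these steps the sum lay within 2.0 kcal/mol of the barrier at ωB97M-V/def2-TZVP; on a next step of the class allow for as much. This step's own sum, 18.9 kcal/mol, misses its barrier at ωB97M-V/def2-TZVP by 1.4 kcal/mol: within the allowance; taken as it is, the barrier at B3LYP-D3(BJ)/def2-SVP misses that at ωB97M-V/def2-TZVP by 3.5 kcal/mol; this step is one of the 188 steps counted.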